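Question: for the six-membered ring closure between `[CH2:7]=[C:2]([CH:1]=[O:6])CC` and `[CH:3]1=[CH:4]OCC1` along the endo path, how high is the barrier, how long are the two forming bonds at the transition state, and where on the path does that transition state lie?

The forecaster could see the drawn structures, the list of bonds that change, the level and the medium. It could not see any energy, any length or any bond order from the calculation. To fix the names, partner A is `[CH2:7]=[C:2]([CH:1]=[O:6])CC`, which bears C1, C2, O6 and C7, and partner B is `[CH:3]1=[CH:4]OCC1`, which bears C3 and C4. The labelled reaction is `CC[C:2](=[CH2:7])[CH:1]=[O:6].C1C[CH:3]=[CH:4]O1>>CC[C:2]1=[CH:1][O:6][C@@H:3]2CCO[C@@H:4]2[CH2:7]1`. As drawn, C7-C4 forms and O6-C3 forms, C2-C1 rises to a double bond, and C7-C2, C1-O6 and C4-C3 each drop to a single bond. The product carries a new six-membered ring fused to the five-membered ring that partner B brings along.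

The forecaster reasoned that the ring oxygen of the five-membered ring pushes electron density onto C3, and it thought that C4 would be the carbon able to carry positive charge. It pictured the four-atom partner as poor in electrons at C7 and rich in electrons at O6. To the forecaster the polar pairing was imperfect, since the path asked about would deliver the nucleophilic carbon to the oxygen end. The forecaster concluded that the barrier should lie clearly above that of a well-paired addition of the same two molecules. It reasoned further that the missing stabilisation of polar character in the gas phase would add to the barrier, and that closing onto the fused five-membered ring should cost extra energy. The forecaster expected the carbon-carbon bond to be the more advanced of the two, with the carbon-oxygen bond somewhat longer at the saddle point. The forecaster argued that charge transfer would be poorly channelled, so both forming bonds should be of intermediate length. The guessed position of the transition state was central.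

Now the answer from the calculation, geometry to begin with. The optimised saddle point closes a ring of six reacting atoms and has C7-C4 at 2.03 Å at the transition state. The forecast of 2.12 Å for C7-C4 is 0.09 Å longer than the calculated value and counts as a hit. The carbon-oxygen contact is next: the same structure shows O6-C3 at 2.18 Å. On this second length, the forecast of 2.32 Å for O6-C3 is 0.14 Å longer than the calculated value and counts as a hit.

The energy follows the geometry. A word on conventions: what follows is electronic energy at ωB97M-V/def2-TZVP on geometries from B3LYP-D3(BJ)/def2-SVP in the gas phase wherever nothing else is named, with each barrier counted from the separated molecules. The climb from the two free molecules to the saddle point comes out as a 28.9 kcal/mol barrier in electronic energy above the separated molecules at ωB97M-V/def2-TZVP//B3LYP-D3(BJ)/def2-SVP in the gas phase. The blind forecast of 27.0 kcal/mol for the barrier in electronic energy above the separated molecules at ωB97M-V/def2-TZVP//B3LYP-D3(BJ)/def2-SVP in the gas phase lies 1.9 kcal/mol under the calculated value and counts as a hit.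

The remaining part of the question is the place of the transition state on the path, which is read from how far the two new bonds have come. For the terms used, by bond order is meant the Wiberg bond order in the IAO basis, by charge the IAO charge, at B3LYP-D3(BJ)/def2-SVP. In the computed structure, C7-C4 stands at 46% of its change in bond order at the transition state, and O6-C3 stands at 30% of its change in bond order. The mean of the two is also available: on average the two forming bonds stand at 38% of their change in bond order. As for the position, the blind forecast that the transition state would be central does not hold: the transition state is early.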